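Which groups sit at the reacting atoms of `CCOC[CH2:4][N+:5]#[C-:6]>>CCOC[CH2:4][C:6]#[N:5]`? C4 is a methylene carbon whose other neighbour, another methylene carbon, carries the oxygen of an ethoxy group. N5 is bonded to C4 and bears the formal positive charge. C6 bears the formal negative charge and is terminal, joined by a triple bond to N5 alone.

The step drawn here, read from left to right, is a rearrangement of an isocyanide to a nitrile.

What is each molecule? The reactant is an ether with an ethyl group on one side of the oxygen and, on the other, a two-carbon chain ending in the isocyanide group. The product is also an ether, and its chain of three carbons ends in the cyano group, with C6 in the chain, N5 terminal and neither atom charged.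

Which bonds change? The C4-C6 bond forms, joining the methylene carbon to the carbon that was terminal. The C4-N5 bond breaks.

Reaction energies are differences between the reactant and the product, each at its lowest located minimum; the comparison is of electronic energies in the gas phase; one set of geometries, optimised at B3LYP-D3(BJ)/def2-SVP, serves both levels.

At B3LYP-D3(BJ)/def2-SVP this step's reaction energy is -20.5 kcal/mol; at B3LYP-D3(BJ)/def2-TZVP it is -21.8 kcal/mol, a shift of -1.3 kcal/mol.

In this class, with 192 steps counted, the median shift is -1.6 kcal/mol, with eight of ten between -1.7 kcal/mol and -1.3 kcal/mol; among those counted, this step lies at the upper end of that span.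

With a further step of this class in hand, its reaction energy at B3LYP-D3(BJ)/def2-SVP less 1.6 kcal/mol stands for the one at B3LYP-D3(BJ)/def2-TZVP; the margin is 0.3 kcal/mol, as far as that span reaches from the median; such a margin covers the move from one level to the other and says nothing of the error left at the second.

Worked on this step, -20.5 kcal/mol less 1.6 kcal/mol makes -22.1 kcal/mol; the value computed at B3LYP-D3(BJ)/def2-TZVP is -21.8 kcal/mol, 0.3 kcal/mol away, inside the margin.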